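`CC(C)CC[S:1]C.C[C:2](=[O:3])[O:7][OH:5]`

Study notes: one saddle point, several barriers. The sulfur S1 carries a methyl group on one side and a branched five-carbon chain on the other. The partner is the peracid: O5 carries H5 and is joined to O7, and O7 is joined to C2, the carbon that also holds a methyl group and the doubly bonded O3. The step as drawn: `CC(C)CC[S:1]C.C[C:2](=[O:3])[O:7][OH:5]>>CC(C)CC[S@@:1](C)=[O:5].C[C:2]([OH:3])=[O:7]`. As drawn, from left to right, this step is an oxidation of a sulfide or thiophene at sulfur by a peracid.

Reading the two sides against each other: S1-O5 forms, O5-O7 breaks, O5-H5 breaks and H5-O3 forms. So two bonds form and two break. On the acid side, O7-C2 rises to a double bond and C2-O3 drops to a single bond. How high is the climb to the saddle point for this change? And when I write down "the barrier", which number do I mean: where do the kinds of energy, the levels and the continuum solvents each put the same structure?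

Convention for these notes: the level is ωB97M-V/def2-TZVP//B3LYP-D3(BJ)/def2-SVP in the gas phase and the energies are given in electronic energy, unless something else is named; a barrier is counted from the separated molecules. The reference number is a 15.5 kcal/mol barrier in electronic energy above the separated molecules at ωB97M-V/def2-TZVP//B3LYP-D3(BJ)/def2-SVP in the gas phase.

Now the kinds of energy, one at a time. The next entry is a 15.2 kcal/mol barrier in electronic energy with zero-point energy above the separated molecules at ωB97M-V/def2-TZVP//B3LYP-D3(BJ)/def2-SVP in the gas phase. Then comes a 15.5 kcal/mol barrier in enthalpy above the separated molecules at ωB97M-V/def2-TZVP//B3LYP-D3(BJ)/def2-SVP in the gas phase. Free energy is the next kind, and here the calculation has a 25.7 kcal/mol barrier in free energy (harmonic, 1 atm) above the separated molecules at ωB97M-V/def2-TZVP//B3LYP-D3(BJ)/def2-SVP in the gas phase. The treatment of the low modes is the next switch, with a 27.4 kcal/mol barrier in free energy (low modes after Grimme, 1 atm) above the separated molecules at ωB97M-V/def2-TZVP//B3LYP-D3(BJ)/def2-SVP in the gas phase.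

For dissolved species, the standard state of a free energy is a fixed reference concentration of each species, whereas a gas is referred to a fixed pressure. With that switch thrown, the step has a 23.8 kcal/mol barrier in free energy (harmonic, 1 M) above the separated molecules at ωB97M-V/def2-TZVP//B3LYP-D3(BJ)/def2-SVP in the gas phase, and beside it stands a 25.5 kcal/mol barrier in free energy (low modes after Grimme, 1 M) above the separated molecules at ωB97M-V/def2-TZVP//B3LYP-D3(BJ)/def2-SVP in the gas phase. For the same kinds on the geometry's own level: going from electronic energy to free energy (harmonic, 1 atm) at B3LYP-D3(BJ)/def2-SVP in the gas phase raises the barrier, counted from the separated molecules, by 10.2 kcal/mol. Likewise, going from electronic energy to free energy (low modes after Grimme, 1 M) at B3LYP-D3(BJ)/def2-SVP in the gas phase raises the barrier, counted from the separated molecules, by 10.0 kcal/mol.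

Next the geometries stay put and the method changes. Keeping the structures of the saddle point and of the minima on both sides as B3LYP-D3(BJ)/def2-SVP gave them, the barrier in electronic energy above the separated molecules in the gas phase is 4.2 kcal/mol at B3LYP-D3(BJ)/def2-SVP, 7.9 kcal/mol at B3LYP/6-31G(d), 15.1 kcal/mol at ωB97X-D/def2-TZVP and 15.5 kcal/mol at ωB97M-V/def2-TZVP. In electronic energy in the gas phase, the change from B3LYP-D3(BJ)/def2-SVP to B3LYP/6-31G(d)//B3LYP-D3(BJ)/def2-SVP raises the barrier, counted from the separated molecules, by 3.7 kcal/mol. In electronic energy in the gas phase, the change from B3LYP-D3(BJ)/def2-SVP to ωB97X-D/def2-TZVP//B3LYP-D3(BJ)/def2-SVP raises the barrier, counted from the separated molecules, by 10.9 kcal/mol.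

Last come the continuum solvents. Going from the gas phase to a conductor-like polarizable continuum model of acetonitrile at B3LYP-D3(BJ)/def2-SVP, in electronic energy, lowers the barrier, counted from the separated molecules, by 2.4 kcal/mol, while going from the gas phase to the SMD (solvation model based on density) continuum model of acetonitrile at B3LYP-D3(BJ)/def2-SVP, in electronic energy, moves the barrier, counted from the separated molecules, by 0.7 kcal/mol, which counts as about the same. Going from the gas phase to a conductor-like polarizable continuum model of toluene at B3LYP-D3(BJ)/def2-SVP, in electronic energy, lowers the barrier, counted from the separated molecules, by 1.1 kcal/mol, while going from the gas phase to the SMD (solvation model based on density) continuum model of toluene at B3LYP-D3(BJ)/def2-SVP, in electronic energy, moves the barrier, counted from the separated molecules, by 0.2 kcal/mol, which counts as about the same.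

Where does the step lead? The path has a reaction energy in electronic energy between the minima at the two ends of the path at B3LYP-D3(BJ)/def2-SVP in the gas phase that comes to -44.2 kcal/mol. The step has a reaction energy in electronic energy between the minima at the two ends of the path at ωB97M-V/def2-TZVP//B3LYP-D3(BJ)/def2-SVP in the gas phase that comes to -53.8 kcal/mol.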